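`CC[C:6]#[N+:8][N-:5]C.c1coc([C:4]#[N:2])n1>>CC[c:6]1[n:8][n:5](C)[c:4](-c2ncco2)[n:2]1`

`CC[C:6]#[N+:8][N-:5]C.COC[C:4]#[N:2]>>CC[c:6]1[n:8][n:5](C)[c:4](COC)[n:2]1`

The pair shown is made of two reactions of a single class: each time, from left to right as drawn, a 1,3-dipolar cycloaddition of a nitrile imine to a cyano group.

The two reactions differ in one group: the oxazol-2-yl member carries an oxazol-2-yl group where the methoxymethyl member carries a methoxymethyl group. On the left-hand side of each reaction stand two molecules. One is the same nitrile imine in both members, with the atoms C6, N8 and N5 in a row, a triple bond C6-N8, a formal positive charge on N8 and a formal negative charge on N5. The other is a nitrile with the triple bond N2-C4, and the varied group stands on its carbon, C4. On the right-hand side stands one molecule, a triazole with a five-membered ring and no formal charges. The bond changes are the same in both members: C6-N2 forms and N5-C4 forms, two new bonds that close the ring. The triple bonds C6-N8 and N2-C4 are absent on the right-hand side, where those atom pairs are joined as ring bonds. The varied group sits directly on C4, an atom whose bonds change: on the left-hand side C4 is the cyano carbon, and on the right-hand side it is the ring carbon between N5 and N2.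

Neither the level nor the medium changes: each number is a reaction energy at B3LYP-D3(BJ)/def2-SVP in the gas phase; a reaction energy is, for both members, the difference between the separate, relaxed molecules of the two sides, left-hand side subtracted from right-hand side; the structures of reactants and products were optimised once, at B3LYP-D3(BJ)/def2-SVP, and their harmonic frequencies come from that level too; a difference of 1.0 kcal/mol or less is too close to call; above that, the lower reaction energy is the more negative or less positive one; each free energy is that of ideal gases at 1 atm and 298.15 K; both reactions join two molecules into one; the entropy lost with the free motion of two molecules enters only the free energy, with a plus sign.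

In electronic energy the reaction energy of the oxazol-2-yl member is -92.5 kcal/mol and that of the methoxymethyl member -88.3 kcal/mol, so that the oxazol-2-yl member lies 4.2 kcal/mol lower.

In free energy, -72.9 kcal/mol is computed as the reaction energy of the oxazol-2-yl member, -68.8 kcal/mol as that of the methoxymethyl member; the two differ by 4.1 kcal/mol, with the oxazol-2-yl member the lower.

Run the methoxymethyl member's reaction forwards and the oxazol-2-yl member's backwards, on paper: the energy of that exchange is the methoxymethyl member's reaction energy less the oxazol-2-yl member's.

The step from electronic energy to free energy changes the reaction energy of the oxazol-2-yl member by +19.6 kcal/mol and that of the methoxymethyl member by +19.5 kcal/mol; the difference reads +4.2 kcal/mol in electronic energy and +4.1 kcal/mol in free energy and so changes by 0.1 kcal/mol.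

In this class, where 30 pairs of 34 reactions are counted, the median shift of a reaction energy is 19.2 kcal/mol in size, the median change of a difference 0.4 kcal/mol; eight in ten differences change by 1.1 kcal/mol or less; ranking is possible in electronic energy for 20 pairs: in free energy the ranking comes out the same in 19, opposite in none, too close to call in 1; this pair was itself counted for the class.

In the case of one more pair from this class, the difference in free energy can be put equal to the one in electronic energy, a rule that is off by 1.1 kcal/mol or less eight times out of ten; of the 20 ranked pairs the ranking survives in 19; one reaction energy alone shifts by 19.2 kcal/mol in the median, at least double the 0.4 kcal/mol of a difference; the accuracy of the harmonic treatment is not what these counts test.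

For this pair the rule is off by 0.1 kcal/mol, a miss within the 1.1 kcal/mol that covers eight pairs in ten; and the oxazol-2-yl member keeps the lower reaction energy from electronic energy to free energy.

How often such an estimate holds was counted on some computed cases of the class; for further cases it may hold less often.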